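`O=[C:7]1[CH2:4][C@@H:6](Br)[CH2:3]1`

Two bonds have to break, C4-C6 and C3-C7, and the ring opens at both of them. At the same four carbons, C4-C7 rises to a double bond and C6-C3 rises to a double bond. The whole change is `O=[C:7]1[CH2:4][C@@H:6](Br)[CH2:3]1>>O=[C:7]=[CH2:4].Br[CH:6]=[CH2:3]`.

The starting material is `O=C1CC(Br)C1`, a ketone built on a ring of four carbon atoms, with one bromine atom on the ring. With labels on the reacting atoms, the same molecule is `O=[C:7]1[CH2:4][C@@H:6](Br)[CH2:3]1`. Walk round the ring from the carbonyl carbon. C7 carries the oxygen and is joined to two methylene groups, C4 and C3. Each of these two methylene carbons is joined on its other side to C6. C6 is the one ring carbon with no bond to C7, and it bears the bromine atom and one hydrogen. The bromine is the only substituent on the ring, and it stands directly on a reacting atom. The carbonyl oxygen also stands directly on a reacting atom.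

One molecule goes in and two come out, and neither product has a ring. C7 and C4 end up in ketene, `C=C=O`, labelled `O=[C:7]=[CH2:4]`. The oxygen stays on C7, and C4 keeps its two hydrogens as the methylene end of that molecule. C6 and C3 end up in bromoethene, `C=CBr`, labelled `Br[CH:6]=[CH2:3]`. The bromine stays on C6 beside its one hydrogen, and C3 keeps its two hydrogens as the methylene end of the alkene. Every atom of the starting material is found in one of these two products.

As drawn, this reaction is a [2+2] cycloreversion of a cyclobutanone to a ketene and an alkene; a card of that class is counted over 32 such reactions that we have computed ourselves, each with a path that joins its two ends; all of them start from a 2-substituted cyclobutanone or a 3-substituted cyclobutanone. At ωB97M-V/def2-TZVP//B3LYP-D3(BJ)/def2-SVP in the gas phase, all energies are electronic; a barrier counts from the minimum at the reactant end of the path. The card's median barrier is 55.2 kcal/mol, and eight of ten of its barriers lie between 49.3 kcal/mol and 58.6 kcal/mol. Tried on its own members, each left out in turn, the median of the others misses the calculated barrier by 3.6 kcal/mol on the mean; 41% of these estimates lie within two kcal/mol. For this reaction the estimate, the median of the other members, is 55.1 kcal/mol. The calculation gives a barrier of 60.7 kcal/mol. Among the card's barriers this one lies over the upper end of the span that holds eight of ten. At 5.6 kcal/mol too low, the estimate's miss is larger than the card's mean error of 3.6 kcal/mol. At the saddle point, C4-C6: between 2.46 Å and 2.65 Å in eight of ten of the card's reactions, 2.58 Å by the card's estimate, 2.63 Å in the calculation; C3-C7: between 1.68 Å and 1.81 Å in eight of ten of the card's reactions, 1.73 Å by the card's estimate, 1.71 Å in the calculation. As judged by how far its bonds have changed, the saddle point is central.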